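The bonds to be made and broken are named by the atom labels in this scheme: `CC(=O)[C:4]#[N+:6][S-:5].C[C:9](C)=[CH:3]CC#N>>CC(=O)[C:4]1=[N:6][S:5][C@H:3](CC#N)[C:9]1(C)C`.

The step drawn here, read from left to right, is a 1,3-dipolar cycloaddition of a nitrile sulfide to an alkene.

The nitrile sulfide is `CC(=O)[C:4]#[N+:6][S-:5]`. C4 bears an acetyl group and is joined to N6 by a triple bond. N6 carries a formal positive charge. S5 is bonded to N6 alone and carries a formal negative charge. The two ends of this molecule that take part in new bonds are C4 and S5, with N6 between them.

The alkene is `C[C:9](C)=[CH:3]CC#N`, and its double bond is C9-C3. C9 carries two methyl groups and has no hydrogen. C3 carries one hydrogen and a methylene group, and that methylene group is attached to a cyano group. The two ends of the alkene are therefore different as drawn.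

Two bonds form. C4-C9 joins the carbon end of the nitrile sulfide to the alkene carbon with the two methyl groups. S5-C3 joins the sulfur end to the alkene carbon with the hydrogen. Neither molecule loses an atom, and the scheme shows no bond that breaks outright. C4-N6 drops to a double bond, and C9-C3 drops to a single bond. The acetyl group and the cyano group stand in the same form on both sides of the arrow.

The product, `CC(=O)[C:4]1=[N:6][S:5][C@H:3](CC#N)[C:9]1(C)C`, has a new five-membered ring made of one sulfur, one nitrogen and three carbons. The formal charges of the nitrile sulfide are gone. In the ring, C4 keeps the acetyl group, C9 keeps both methyl groups, and C3, now bonded to S5, keeps its hydrogen and the cyanomethyl chain and is drawn as a stereocentre.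

Counted from the separated molecules; in this class two molecules meet at the saddle point; all at B3LYP-D3(BJ)/def2-SVP in the gas phase, the geometries and harmonic frequencies too.

The energy that vibrations keep at absolute zero, the zero-point energy, differs between starting point and saddle point: that difference is added.

2.8 kcal/mol in electronic energy, 4.0 kcal/mol with zero-point energy: a correction of +1.2 kcal/mol.

491 reactions of the class are counted: their median correction is +1.0 kcal/mol, and four of five run from +0.7 kcal/mol to +1.3 kcal/mol.

What to try on a further reaction of the class: add 1.0 kcal/mol, allow a margin of 0.3 kcal/mol; at least four cases in five stayed inside that.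

For this reaction the sum is 3.8 kcal/mol, the computed barrier 4.0 kcal/mol: a gap of 0.2 kcal/mol, inside the margin.

How often such an estimate holds was counted on some computed cases of the class; for further cases it may hold less often.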